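From `C[S:9][O:7][C:1]1([C:2]#[C:5]c2ccco2)CCCC1>>C[S@:9](=[O:7])[C:5](c1ccco1)=[C:2]=[C:1]1CCCC1` the forecaster reasoned that all the substituents would help the step along. The step drawn here, read from left to right, is a [2,3]-sigmatropic rearrangement of a propargylic sulfenate to an allenyl sulfoxide. Let us take our time and read the board slowly, colleagues, before we go any further. On the left, S9 carries a methyl group and is bonded to O7, and O7 is bonded to C1. C1 is a ring carbon of a cyclopentane and also carries the alkyne carbon C2. C2 is triply bonded to C5, and C5 bears the furan ring. On the right, C5 holds S9 directly, and C5, C2 and C1 make up the allene. C5-S9 forms and C1-O7 breaks in the same step. C2-C1 rises to a double bond, C5-C2 drops to a double bond, and O7-S9 rises to a double bond. We sketch S9, O7, C1, C2 and C5 as the five atoms of the ring at the transition state.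

Now back to what the forecaster made of this drawing. The forecaster thought that the two alkyl groups on C1 would already weaken C1-O7. It reasoned that the furyl ring would conjugate with the growing allene terminus at C5. The forecaster argued that the sulfur lone pair would be a good nucleophile toward the alkyne carbon. It reasoned that a strong sulfoxide-type bond would make the step strongly downhill. The forecaster concluded that the electronic barrier should be low. It reasoned that such a downhill step should have a transition state resembling the reactant. At that saddle point C1-O7 should be stretched and C5-S9 should still be long. The forecaster judged that this asymmetry would mark an early transition state.

Now we turn to the calculation, and we begin with the saddle point itself. It has a single imaginary frequency of 220i cm-1, and the path runs in one stage.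

We take the carbon-sulfur distance next. The optimised structures give C5-S9 measuring 1.89 Å at the product end of the path and C5-S9 measuring 2.48 Å at the transition state. The forecast of 2.50 Å for C5-S9 proved 0.02 Å too long, which counts as a hit. On the carbon-oxygen side of our ring, the computed path runs from C1-O7 measuring 1.45 Å at the reactant end of the path to C1-O7 measuring 1.99 Å at the transition state. On this distance, the forecast of 2.00 Å for C1-O7 proved 0.01 Å too long, which counts as a hit.

With the geometry on the board, we can ask how high the pass stands. Unless something else is named, barriers are counted from the minimum at the reactant end of the path and given in electronic energy, in the gas phase, at ωB97M-V/def2-TZVP//B3LYP-D3(BJ)/def2-SVP. One set of structures, the saddle point and the minima on both sides as optimised at B3LYP-D3(BJ)/def2-SVP, gives a barrier in electronic energy above the minimum at the reactant end of the path in the gas phase of 18.4 kcal/mol at B3LYP-D3(BJ)/def2-SVP, 19.6 kcal/mol at B3LYP/6-31G(d), 17.2 kcal/mol at B3LYP-D3(BJ)/6-31G(d), 23.7 kcal/mol at ωB97X-D/6-311+G(d,p) and 22.0 kcal/mol at ωB97M-V/def2-TZVP. The blind forecast of 17.0 kcal/mol for the barrier in electronic energy above the minimum at the reactant end of the path at ωB97M-V/def2-TZVP//B3LYP-D3(BJ)/def2-SVP in the gas phase proved 5.0 kcal/mol too low.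

And the surrounding medium? Going from the gas phase to the SMD (solvation model based on density) continuum model of acetonitrile at B3LYP-D3(BJ)/def2-SVP, in electronic energy, moves the barrier, counted from the minimum at the reactant end of the path, by 0.2 kcal/mol: the two values count as about the same. Going from the gas phase to the SMD (solvation model based on density) continuum model of toluene at B3LYP-D3(BJ)/def2-SVP, in electronic energy, moves the barrier, counted from the minimum at the reactant end of the path, by 0.2 kcal/mol: the two values count as about the same.

Now we look at the electrons in the bonds, and for that we need one convention. The charges are IAO charges and the bond orders are of Wiberg's kind, in the IAO basis, at B3LYP-D3(BJ)/def2-SVP. The saddle point carries a C5-S9 bond order of 0.27 at the transition state and a C1-O7 bond order of 0.40. Around the ring we also read a C2-C1 bond order of 1.37, an O7-S9 bond order of 1.12 and a C5-C2 bond order of 2.31.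

What of the two heteroatoms that stay bonded to each other? Sulfur goes with a charge of 0.32 e on S9 at the reactant end of the path and a charge of 0.63 e on S9 at the transition state. Oxygen comes with a charge of -0.51 e on O7 at the reactant end of the path and a charge of -0.69 e on O7 at the transition state.

Let us watch the motion across the pass for a moment. Of the stretching of the two forming and breaking bonds in the imaginary mode, C5-S9 makes up 40%, and of the stretching of the two forming and breaking bonds in the imaginary mode, C1-O7 makes up 60%.

Where does the saddle point stand along the path? C5-S9 has covered 36% of the way to its product bond order at the transition state, and C1-O7 has covered 58% of the way to its product bond order. On average the two forming and breaking bonds stand at 47% of their change in bond order, and the calculation adds a synchronicity of 0.77 at the transition state. The blind forecast that the transition state would be early does not hold: the saddle point is central.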